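Two bonds have to be made in `Clc1ccc([C:8]([CH:6]=[C:7]=[O:9])=[O:10])cc1.C1C[C:3](=[O:2])C1>>Clc1ccc([C:8]2=[CH:6][C:7](=[O:9])[O:2][C:3]3(CCC3)[O:10]2)cc1`: O10-C3 and C7-O2. The step drawn here, read from left to right, is a [4+2] cycloaddition of an alpha-oxoketene with a carbonyl compound to a 1,3-dioxin-4-one. The oxoketene `[O:9]=[C:7]=[CH:6][C:8](=[O:10])c1ccc(Cl)cc1` contains a chain of four heavy atoms, O10, C8, C6 and C7: O10 is doubly bonded to C8, C8 is singly bonded to C6, and C6 is doubly bonded to C7. C7 is the ketene carbon and also bears a double bond to O9, while C6 bears one hydrogen. Beyond the chain, C8 bears a phenyl ring with a chlorine in the para position. The other partner, the cyclobutanone `[O:2]=[C:3]1CCC1`, brings the carbonyl carbon C3, doubly bonded to O2 and flanked by two methylene groups of a four-membered carbon ring. The new O10-C3 bond joins the oxygen end of the chain to the carbonyl carbon, and the new C7-O2 bond joins the carbon end of the chain to the carbonyl oxygen. Along the chain, O10-C8 drops to a single bond, C8-C6 rises to a double bond, and C6-C7 drops to a single bond. In the cyclobutanone, C3-O2 drops to a single bond. What is new in `[O:9]=[C:7]1[CH:6]=[C:8](c2ccc(Cl)cc2)[O:10][C:3]2(CCC2)[O:2]1` is a six-membered ring of C8, C6, C7, O2, C3 and O10. C3 now bears two ring oxygens and is the spiro centre shared with the cyclobutane ring, and C7 bears O2 beside its carbonyl oxygen O9. Both barriers are electronic energies in the gas phase, counted from the complex of the two partners, on geometries from B3LYP-D3(BJ)/def2-SVP. Counted from the separated molecules this step's barrier at M06-2X/def2-TZVP is 3.5 kcal/mol: the two first bind to a complex 7.2 kcal/mol below them, and it is from that complex that the climb to the saddle point starts; so the barriers here count from it. Between M06-2X/def2-TZVP and ωB97M-V/def2-TZVP this step's barrier moves by -0.9 kcal/mol: from 10.7 kcal/mol to 9.8 kcal/mol. For that change the class's median is -1.1 kcal/mol over 248 steps computed alike; eight of ten lie between -1.5 kcal/mol and -0.7 kcal/mol; this step lies inside that span. A next step of this class computed alike: its barrier at M06-2X/def2-TZVP plus the class's median, give or take 0.4 kcal/mol, is what to expect at ωB97M-V/def2-TZVP: it held in eight of ten or more of these steps. This step's own sum, 9.6 kcal/mol, misses its barrier at ωB97M-V/def2-TZVP by 0.2 kcal/mol: within the allowance; taken as it is, the barrier at M06-2X/def2-TZVP misses that at ωB97M-V/def2-TZVP by 0.9 kcal/mol; this step is one of the 248 steps counted.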